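As drawn, the reactant `C[C:2](=O)[CH2:9][C:3](=O)[O:7]O` carries two carbonyl groups on either side of one methylene carbon. C2 is the ketone carbon and bears a methyl group. C9 is the methylene carbon. C3 is the acyl carbon of the peroxy acid group, and O7 is the oxygen on C3 whose other neighbour is the oxygen that carries the hydrogen. The products are `O=[C:3]=[CH2:9]` and `C[C:2](=O)[O:7]O`. To reach them, C2-O7 forms, C9-C2 breaks and C3-O7 breaks, while C9-C3 rises to a double bond. The reacting atoms C2, C9, C3 and O7 form a ring of four atoms at the transition state.

From the structures alone, the forecaster reasoned that O7 would act as a nucleophile toward an electrophilic C2. It expected O7 to lean toward C2 while C3 still kept its bond to O7. The forecaster thought that C9-C2 would give way only once the new bond was largely in place, so that C2-O7 should change before C9-C2. The path was expected to pass one saddle point yet to show an addition-like stage and then a fragmentation stage. The forecaster argued that the four-membered arrangement, poor overlap for the migrating oxygen and the cost of making the cumulated product should make the barrier high. Because much of the reorganisation was expected to come after the new bond, the forecaster judged that the transition state should be late.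

Two conventions are needed to follow the path. On bonding, the bond orders are of Wiberg's kind, in the IAO basis. On energies, energies are given in electronic energy at B3LYP-D3(BJ)/def2-SVP in the gas phase, unless something else is named, and a barrier is counted from the minimum at the reactant end of the path.

What to look at on the reactant side of the path is the distance from O7 to C2, set beside the two bonds that must open: at 24% of the stretch of the path in which the bonds change the electronic energy at B3LYP-D3(BJ)/def2-SVP in the gas phase is 31.0 kcal/mol above the minimum at the reactant end of the path, with C2-O7 at 2.08 Å (bond order 0.16), C9-C2 at 1.60 Å (0.90), C3-O7 at 1.55 Å (0.78).

Where does the top of the path lie? In the calculation, the transition state lies at 62% of the stretch of the path in which the bonds change. The climb to it is a barrier in electronic energy above the minimum at the reactant end of the path at B3LYP-D3(BJ)/def2-SVP in the gas phase that comes to 59.9 kcal/mol. A single-point energy on the same geometries yields a barrier in electronic energy above the minimum at the reactant end of the path at ωB97M-V/def2-TZVP//B3LYP-D3(BJ)/def2-SVP in the gas phase that comes to 60.7 kcal/mol. On the height, the blind forecast of 45.0 kcal/mol for the barrier in electronic energy above the minimum at the reactant end of the path at B3LYP-D3(BJ)/def2-SVP in the gas phase lies 14.9 kcal/mol under the calculated value. The blind forecast that the transition state would be late does not hold: judged by how far the bond changes have come, the transition state is central.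

Do the bonds change one after the other? For the two bonds that break, along the path C9-C2 lags behind C3-O7. As to the new bond and the carbon-carbon cleavage, the blind forecast that C2-O7 would change before C9-C2 along the path stays open: the calculation does not settle it. Regarding the form of the path as a whole, the forecast that the path would run in two stages does not hold: the path has a single stage.

What remains is the product end, where the question is how the two fragments stand to one another across the former ring: at 100% of the stretch of the path in which the bonds change the electronic energy at B3LYP-D3(BJ)/def2-SVP in the gas phase is 34.8 kcal/mol above the minimum at the reactant end of the path, with C2-O7 at 1.38 Å (bond order 1.01), C9-C2 at 2.46 Å (0.06), C3-O7 at 2.34 Å (0.04).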